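Let us begin with what the forecaster has in front of it: the drawn structures, the bonds that change, the level and the medium. It has no number of the calculation, and neither do we yet.

On our board stands the step: `O=[C:4]1[C@H:6]2[C:2](c3ccccc3)=[CH:9][C@@H:1]([O:7]1)[C:10](Cl)=[CH:5]2>>O=[C:4]=[O:7].Cl[c:10]1[cH:1][cH:9][c:2](-c2ccccc2)[cH:6][cH:5]1`.

As drawn, from left to right, this step is a retro-Diels-Alder loss of carbon dioxide from the bicyclic adduct of a 2-pyrone and an alkyne.

Let us read the reactant slowly. It is a six-membered carbon ring spanned by a short bridge of one carbonyl carbon and one oxygen. The bridge is tied to the ring at C6 through C4 and at C1 through O7. The ring carries a phenyl group on C2 and a chlorine on C10, and it has two double bonds as drawn, C2-C9 and C5-C10. The two bonds that must break, C6-C4 and C1-O7, are exactly the two ties of the bridge. The bridge therefore leaves as carbon dioxide, and the ring ends up as a benzene ring.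

The forecaster reasoned that the step should release a great deal of energy, since a benzene ring would appear and a very stable small molecule would leave. It concluded that the transition state should be early. The forecaster expected both breaking bonds to be stretched at that point and still early in their cleavage. It expected C6-C4 to be somewhat longer than C1-O7. The forecaster reasoned that two bonds would have to begin breaking before the new ring paid anything back, so the barrier should not be trivial. It thought that the substituents and the payoff of the ring should hold the barrier down.

Now we turn to the calculation, and we take the geometry to start with. For the bond from C6 to the bridge carbon, the computed path has C6-C4 measuring 1.55 Å at the reactant end of the path and C6-C4 measuring 1.72 Å at the transition state.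

The forecast of 2.25 Å for C6-C4 came out 0.53 Å too long.

On the oxygen side of the bridge we read C1-O7 measuring 1.46 Å at the reactant end of the path and C1-O7 measuring 1.94 Å at the transition state.

The forecast of 2.05 Å for C1-O7 came out 0.11 Å too long, which counts as a hit. The guess that C6-C4 would be longer than C1-O7 at the transition state did not hold.

Next we ask how high the climb is. What follows is electronic energy at ωB97M-V/def2-TZVP on geometries from B3LYP-D3(BJ)/def2-SVP in the gas phase wherever nothing else is named, with each barrier counted from the reactant at its lowest located minimum. For the step as a whole the calculation has a reaction energy of -44.3 kcal/mol in electronic energy between the separate, relaxed molecules of the two sides at ωB97M-V/def2-TZVP//B3LYP-D3(BJ)/def2-SVP in the gas phase. On the way there stands a barrier of 19.1 kcal/mol in electronic energy above the reactant at its lowest located minimum at ωB97M-V/def2-TZVP//B3LYP-D3(BJ)/def2-SVP in the gas phase.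

The blind forecast of 27.0 kcal/mol for the barrier in electronic energy above the reactant at its lowest located minimum at ωB97M-V/def2-TZVP//B3LYP-D3(BJ)/def2-SVP in the gas phase came out 7.9 kcal/mol too high.

What does the saddle point itself look like? By bond order is meant the Wiberg bond order in the IAO basis, by charge the IAO charge, at B3LYP-D3(BJ)/def2-SVP. On the two ties of the bridge we find a bond order of 0.68 for C6-C4 at the transition state and a bond order of 0.45 for C1-O7. The two ring bonds drawn double carry a bond order of 1.61 for C2-C9 and a bond order of 1.68 for C5-C10. Counted between the two ends of the path, C6-C4 has made 25% of its change in bond order, and C1-O7 has made 50% of its change in bond order. The calculation locates this point with a single imaginary frequency of 545i cm-1. C6-C4 makes up 40% of the stretching of the two breaking bonds in the imaginary mode, and C1-O7 makes up 60% of the stretching of the two breaking bonds in the imaginary mode. Along the path the bonds change in one stage. As for the sequence, along the path C6-C4 lags behind C1-O7. Taking the two ties as a pair, on average the two breaking bonds stand at 37% of their change in bond order at the transition state.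

The blind forecast that the transition state would be early holds: the transition state is early.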